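Which bonds have to be made and broken in `C[n:2]1[n:8][c:4](-c2ccccc2F)[o:3][c:1]1=O>>C[N-:2][N+:8]#[C:4]c1ccccc1F.O=[C:1]=[O:3]`?

As drawn, from left to right, this step is a loss of carbon dioxide from a 1,3,4-oxadiazol-2(3H)-one to a nitrile imine.

Two bonds break, C4-O3 and N2-C1, and both belong to the ring. No two atoms that stand apart on the left are joined to each other on the right.

What is the molecule on the left? The reactant `Cn1nc(-c2ccccc2F)oc1=O` is a five-membered ring of two nitrogens, one oxygen and two carbons, with a phenyl ring attached to it.

What sits at the reacting atoms? N2 carries a methyl group and is bonded to N8 and C1. C1 carries a carbonyl oxygen and is bonded to O3. C4 stands between O3 and N8 and carries the aryl group, a phenyl ring with fluorine ortho to the bond to C4.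

What stands on the right? There are two molecules. One is carbon dioxide, `O=[C:1]=[O:3]`, in which C1 carries the carbonyl oxygen and O3, and C1-O3 rises to a double bond. The other is the open-chain nitrile imine `C[N-:2][N+:8]#[C:4]c1ccccc1F`. Its chain reads methyl group, N2, N8, C4, aryl group. N2 bears a formal negative charge, N8 bears a formal positive charge, and C4-N8 is drawn as a triple bond.

Reaction energies are differences between the separate, relaxed molecules of the two sides; one set of geometries, optimised at B3LYP-D3(BJ)/def2-SVP, serves both levels; all energies are electronic energies in the gas phase.

At B3LYP-D3(BJ)/def2-SVP this step's reaction energy is 48.1 kcal/mol; at B3LYP-D3(BJ)/def2-TZVP it is 40.4 kcal/mol: the reaction energy shifts by -7.7 kcal/mol.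

Among the 111 steps counted for this class, the shift has its median at -7.5 kcal/mol; -7.9 kcal/mol to -6.9 kcal/mol holds eight of ten; this step, one of those counted, lies inside that span.

Given a further step of the class, take 7.5 kcal/mol off the value at B3LYP-D3(BJ)/def2-SVP, and the result estimates its reaction energy at B3LYP-D3(BJ)/def2-TZVP, usually to within 0.6 kcal/mol (how far the span above reaches from its median); it is the shift's spread that the margin measures: how near either level comes to the true value is another matter.

For this step the rule yields 48.1 kcal/mol less 7.5 kcal/mol, that is 40.6 kcal/mol, where B3LYP-D3(BJ)/def2-TZVP gives 40.4 kcal/mol, a gap of 0.2 kcal/mol, inside the margin.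

How often such an estimate holds was counted on some computed cases of the class; for further cases it may hold less often.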